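The drawn reaction is `c1([nH]c(ccn1[C@@H]1O[C@@](CO)([CH:3]=[CH2:5])[C@@H](O)[C@H]1O)=O)=O.[C:6](c1ccc(F)cc1)#[N+:4][O-:7]>>[C@@H:3]1([C@@]2(CO)[C@H]([C@H]([C@H](n3ccc([nH]c3=O)=O)O2)O)O)[CH2:5][C:6](c2ccc(F)cc2)=[N:4][O:7]1`. On the left stands the substrate, whose vinyl group, C3 double-bonded to the terminal C5, is attached to a carbon of the sugar ring. That ring carbon also bears the hydroxymethyl group and the ring oxygen. Beside the substrate stands the fluorophenyl nitrile oxide, with C6 triple-bonded to N4 and with O7 on N4.

This is a cycloaddition of a nitrile oxide to a terminal alkene.

Which bonds change? C5-C6 forms, and C3-O7 forms. C5-C3 turns into a single bond, and C6-N4 drops to a double bond. The product carries a new five-membered ring, and that ring bears the fluorophenyl group.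

What should the transition state look like from the structures? The forecaster saw the drawings, the changing bonds, the method and what was asked, but no number. The forecaster expected C5-C6 to be the shorter of the two new bonds at the saddle point. It reasoned that the terminal C5 would be open to approach. It reasoned that C3 would be harder to reach beside the quaternary sugar carbon.

What height should the barrier have? The forecaster reasoned that distorting the linear dipole would cost energy, and that closed-shell repulsion would add to the cost. It reasoned that in the gas phase the nitrile oxide oxygen could bind to the sugar hydroxyl groups or to the imide hydrogen. The aryl ring might stack on the base. Part of that binding would have to be given up at the transition state. So the forecaster expected a barrier above the intrinsic cost of distortion and repulsion.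

How high is the barrier in the calculation? The origin of both energies and geometries is OrbMol v2, a neural network potential. The potential mimics ωB97M-V with def2-TZVPD. A small network taught on related steps at the potential's target DFT level corrected both geometries and energies. Gas-phase electronic energy is meant, measured from the partners' complex. The energy balance of the step is a -40.2 kcal/mol reaction energy between the two end minima. For the climb, the calculation arrives at a barrier of 21.5 kcal/mol. The blind guess of 17.0 kcal/mol for the barrier proved 4.5 kcal/mol too low. Just one starting conformer and arrangement of the partners was followed.

How far have the bonds changed at the transition state? GFN2-xTB provided both the charges and the Wiberg bond orders. The new bonds appear with a C5-C6 bond order of 0.28 at the saddle and a C3-O7 bond order of 0.20. Beside these stand a C5-C3 bond order of 1.65, a C6-N4 bond order of 2.06 and an N4-O7 bond order of 1.39.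

How long are the new bonds at the transition state? For the carbon-carbon bond, the product has a C5-C6 distance of 1.50 Å at the path's product end, and the saddle point has C5-C6 of length 2.13 Å at the transition state. The guess of 2.20 Å for C5-C6 was 0.07 Å too long. The carbon-oxygen bond appears in the product with a C3-O7 length of 1.45 Å at the product end, and the saddle point has C3-O7 measuring 2.26 Å in the transition structure. The forecast of 2.45 Å for C3-O7 ended up 0.19 Å too long.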